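`CC[C:8]#[N+:1][O-:7].CCO[C:6](C)=[CH2:2]`

Look at the ring of five atoms in which the bonds change, C8, N1, O7, C6 and C2, and find them in the reaction as drawn: `CC[C:8]#[N+:1][O-:7].CCO[C:6](C)=[CH2:2]>>CCO[C@@:6]1(C)[O:7][N:1]=[C:8](CC)[CH2:2]1`.

As drawn, from left to right, this step is a 1,3-dipolar cycloaddition of a nitrile oxide to an alkene.

Now read the structures with me. In the left-hand molecule, `CC[C:8]#[N+:1][O-:7]`, C8 carries an ethyl group and is triply bonded to N1. N1 bears a formal positive charge and is joined to O7, which bears a formal negative charge. In your second molecule, `[CH2:2]=[C:6](C)OCC`, C6 is double bonded to the methylene end C2, and C6 also carries a methyl group and an ethoxy group. What has to happen? Two bonds form, C8-C2 and O7-C6. C2-C6 drops to a single bond. In the product, `CCO[C@:6]1(C)[CH2:2][C:8](CC)=[N:1][O:7]1`, you find C8 and N1 joined by a double bond, and C6 is a ring carbon holding the methyl and ethoxy groups.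

So how high is the barrier of this step? Is that one number, or does it depend on how you work out the energy? And what happens to it once a solvent surrounds the molecules?

Before any number, let us agree on terms: energies are given in electronic energy at ωB97M-V/def2-TZVP//B3LYP-D3(BJ)/def2-SVP in the gas phase and a barrier is counted from the separated molecules, unless something else is named. The saddle point of this step has a barrier of 15.2 kcal/mol above the separated molecules, in electronic energy at ωB97M-V/def2-TZVP//B3LYP-D3(BJ)/def2-SVP in the gas phase.

What do you get if you keep the structures and change only the method for the energy? Level after level on the same structures (the saddle point and the minima on both sides, from B3LYP-D3(BJ)/def2-SVP), the barrier in electronic energy above the separated molecules in the gas phase reads 9.7 kcal/mol at B3LYP-D3(BJ)/def2-SVP, 15.1 kcal/mol at M06-2X/6-311+G(d,p), 17.3 kcal/mol at M06-2X/def2-TZVP, 16.7 kcal/mol at ωB97X-D/def2-TZVP and 15.2 kcal/mol at ωB97M-V/def2-TZVP.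

What does each shift amount to, counted against the method that produced the geometries? Take one case: set against B3LYP-D3(BJ)/def2-SVP, M06-2X/6-311+G(d,p)//B3LYP-D3(BJ)/def2-SVP raises the barrier, counted from the separated molecules, by 5.4 kcal/mol; both barriers are in electronic energy in the gas phase. Now keep that functional and change its basis set: set against B3LYP-D3(BJ)/def2-SVP, M06-2X/def2-TZVP//B3LYP-D3(BJ)/def2-SVP raises the barrier, counted from the separated molecules, by 7.6 kcal/mol; both barriers are in electronic energy in the gas phase. Then try another functional: set against B3LYP-D3(BJ)/def2-SVP, ωB97X-D/def2-TZVP//B3LYP-D3(BJ)/def2-SVP raises the barrier, counted from the separated molecules, by 7.0 kcal/mol; both barriers are in electronic energy in the gas phase.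

Last question: what does a surrounding continuum do to the barrier? In the calculation, at B3LYP-D3(BJ)/def2-SVP, in electronic energy, a conductor-like polarizable continuum model of acetonitrile in place of the gas phase raises the barrier, counted from the separated molecules, by 1.6 kcal/mol. Take the next case: at B3LYP-D3(BJ)/def2-SVP, in electronic energy, the SMD (solvation model based on density) continuum model of acetonitrile in place of the gas phase raises the barrier, counted from the separated molecules, by 1.6 kcal/mol. Turn to a second solvent: at B3LYP-D3(BJ)/def2-SVP, in electronic energy, a conductor-like polarizable continuum model of toluene in place of the gas phase moves the barrier, counted from the separated molecules, by 0.9 kcal/mol: the two values count as about the same. And with its other model, at B3LYP-D3(BJ)/def2-SVP, in electronic energy, the SMD (solvation model based on density) continuum model of toluene in place of the gas phase raises the barrier, counted from the separated molecules, by 1.5 kcal/mol.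

Where does the step lead? The step has a -49.1 kcal/mol reaction energy between the minima at the two ends of the path, in electronic energy at ωB97M-V/def2-TZVP//B3LYP-D3(BJ)/def2-SVP in the gas phase. The calculation finds a -40.1 kcal/mol reaction energy between the minima at the two ends of the path, in electronic energy at B3LYP-D3(BJ)/def2-SVP in the gas phase.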